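Bonds to track in `NC(=O)[C:2]1=[CH:3][CH2:5][CH2:8]1>>NC(=O)[C:2]([CH:3]=[CH2:5])=[CH2:8]`: C5-C8 is the one that breaks, and no bond forms between atoms that were unbonded. C5-C3 rises to a double bond. C2-C8 rises to a double bond. C3-C2 drops to a single bond. Read as a set, these leave one open chain of four carbons, in the order C8, C2, C3, C5, whose two ends were joined in the ring.

The reactant, `NC(=O)[C:2]1=[CH:3][CH2:5][CH2:8]1`, is a cyclobutene with a carboxamide group on the ring. Going round, the ring atoms are C2, C3, C5, C8 and back to C2. C2 and C3 share the ring double bond; C5 and C8 are the two methylene carbons, and the bond between them is the one that goes. The product, `[CH2:5]=[CH:3][C:2](=[CH2:8])C(N)=O`, is an open-chain diene: double bonds at C2-C8 and C5-C3, linked through the single bond C3-C2, with the carboxamide group on C2. Both ends of the diene, C5 and C8, are methylene ends. As drawn, from left to right, this step is an electrocyclic ring opening of a cyclobutene.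

Now the atoms one at a time, as drawn. C2 carries the carbonyl carbon of the amide directly and has no hydrogen, on either side of the arrow. It is the one reacting atom with a group other than hydrogen on it. C3 is its neighbour in the ring and bears one hydrogen, in the reactant and in the product alike. C8 is bonded to C2, so this methylene stands right next to the substituted carbon. C5 is bonded to C3 and stands two bonds from C2, whichever way round the ring one counts. The breaking bond therefore links a methylene beside the substituted carbon to a methylene that has only hydrogens and ring carbons around it. C5 and C8 keep two hydrogens each, so no hydrogen moves. The amide group appears unchanged on both sides: its carbonyl oxygen and its nitrogen with two hydrogens take no part in the list of changing bonds. Both species are neutral and isomers of each other: one molecule goes in, one comes out.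

How far a bond has come means the share that it has made of its change in Wiberg bond order between the path's two ends; energies are electronic, at B3LYP-D3(BJ)/def2-SVP, in the gas phase, counted from the minimum at the reactant end of the path. 34.5 kcal/mol is the barrier, -7.3 kcal/mol the reaction energy. The saddle point has C5-C8 at 2.14 Å (bond order 0.61). The 210 steps of its class, computed alike, have a median of 45% for how far the breaking bond has come at the saddle point, and eight of ten lie between 41% and 49%; here it is 42%: this step lies at the lower edge of that span, within a point of its end. Up to a reaction energy of -9.5 kcal/mol, their median, these steps make up the more downhill half, with saddle points at a median of 46%; the other half at 43%: 3 points apart, the more downhill half the further along, but step by step no tie bears it out (a correlation of +0.08 between reaction energy and progress): in this class the two halves do not part clearly; this step is of the less downhill half. Three classes, computed alike and ordered by their median reaction energies, each with that median and, behind it, the median of how far the bonds have come at its saddle points: a loss of carbon dioxide from a dioxazolone to an isocyanate (the Lossen type), 65 steps: -46.0 kcal/mol, 45%; a hetero-Diels-Alder reaction of a diene with a heterodienophile, 614 steps: -15.4 kcal/mol, 43%; this step's class, 210 steps: -9.5 kcal/mol, 45%. On a next step of this step's class allow for 4 points to either side of the class's median: eight of ten or more of its steps lie within that.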